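Take the two molecules as drawn. Here is `Clc1ccccc1[C:3]#[N+:4][O-:8]`, a nitrile oxide. C3 carries a phenyl ring with a chlorine on the ring carbon next to the point of attachment, N4 stands between C3 and O8, and O8 ends the chain with nothing else on it. And here is `C1CC1[C:6]#[CH:7]`, a terminal alkyne. C6 bears the cyclopropyl group, while C7 bears one hydrogen.

What can join to what? The nitrile oxide offers you C3 and O8 as its two ends, the alkyne offers C6 and C7, and that leaves you exactly two pairings.

Pair C3 with C7 and O8 with C6, and you have `Clc1ccccc1[C:3]#[N+:4][O-:8].C1CC1[C:6]#[CH:7]>>Clc1ccccc1-[c:3]1[n:4][o:8][c:6](C2CC2)[cH:7]1`. C3-C7 and O8-C6 form, a five-membered ring closes, and the cyclopropyl group lands on the ring carbon joined to O8. This is the substituted carbon at oxygen path. Pair C3 with C6 and O8 with C7, and you have `Clc1ccccc1[C:3]#[N+:4][O-:8].C1CC1[C:6]#[CH:7]>>Clc1ccccc1-[c:3]1[n:4][o:8][cH:7][c:6]1C1CC1`. Here C3-C6 and O8-C7 form, and the same kind of five-membered ring closes. The cyclopropyl group now stands on the ring carbon joined to C3, right beside the aryl ring. This is the substituted carbon at carbon path. In the other product, it is the hydrogen on C7 that stands beside the aryl ring.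

What would you expect before any calculation? The forecaster reasoned that C6 meeting C3 would bring the cyclopropyl group and the aryl ring into the same region of space. It reasoned that the bare O8 would keep the cyclopropyl group clear of that region. The forecaster thought that the orbitals would match best for C3 with C7 and O8 with C6. The forecaster expected that the substituted carbon at oxygen path would have the lower barrier.

Unless the sentence names something else, read every energy as electronic energy at ωB97M-V/def2-TZVP on geometries from B3LYP-D3(BJ)/def2-SVP in the gas phase and every barrier as measured from the separated molecules. On the barriers of the two paths, the blind forecast that the substituted carbon at oxygen path would have the lower barrier does not hold: the barrier in electronic energy above the separated molecules at ωB97M-V/def2-TZVP//B3LYP-D3(BJ)/def2-SVP in the gas phase on the substituted carbon at oxygen path, 15.1 kcal/mol, and that on the substituted carbon at carbon path, 15.3 kcal/mol, are about the same.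

How far has each path come at its saddle point? Charges are IAO charges and bond orders are Wiberg bond orders in the IAO basis, at B3LYP-D3(BJ)/def2-SVP. The transition state is early in both paths. One optimised structure has C3-C7 at 2.19 Å and O8-C6 at 2.42 Å at the transition state of the substituted carbon at oxygen path. The other has C3-C6 at 2.23 Å and O8-C7 at 2.26 Å at the transition state of the substituted carbon at carbon path. At the transition state of the substituted carbon at carbon path, C3-C6 and O8-C7 are about equally far along.

What do the two alkyne carbons carry at these saddle points? One path shows a charge of -0.26 e on C7 at the transition state of the substituted carbon at oxygen path and a charge of 0.02 e on C6. The other shows a charge of -0.06 e on C6 at the transition state of the substituted carbon at carbon path and a charge of -0.18 e on C7. Now look back at the nitrile oxide: the two paths are about the same in the charge on C3 and the charge on O8, all at the transition state.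

Set the two barriers side by side, and the barrier in electronic energy above the separated molecules at ωB97M-V/def2-TZVP//B3LYP-D3(BJ)/def2-SVP in the gas phase of the substituted carbon at carbon path and that of the substituted carbon at oxygen path lie 0.2 kcal/mol apart, which counts as about the same. The substituted carbon at oxygen path and the substituted carbon at carbon path lie too close to name a winner.

And the two ring products, `Clc1ccccc1-c1cc(C2CC2)on1` and `Clc1ccccc1-c1nocc1C1CC1`? Here the reaction energy in electronic energy between the separate, relaxed molecules of the two sides at ωB97M-V/def2-TZVP//B3LYP-D3(BJ)/def2-SVP in the gas phase on the substituted carbon at carbon path, -82.2 kcal/mol, is higher than that on the substituted carbon at oxygen path, -85.6 kcal/mol.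

One last pair of barriers comes from the method behind the geometries: the barrier in electronic energy above the separated molecules at B3LYP-D3(BJ)/def2-SVP in the gas phase on the substituted carbon at oxygen path, 10.9 kcal/mol, and that on the substituted carbon at carbon path, 11.2 kcal/mol, are about the same.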